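Two molecules meet in `C[N-:5][N+:3]#[C:1]C1CCC1.CN(C)[C:9]#[N:2]>>CN(C)[c:9]1[n:5](C)[n:3][c:1](C2CCC2)[n:2]1`. C1 carries a cyclobutyl ring and is drawn triply bonded to N3, which bears the positive formal charge. N3 is joined to N5, which bears the negative formal charge and a methyl group. In the other molecule, C9 carries a dimethylamino group and is drawn triply bonded to N2. The bonds that must form are C1-N2 and N5-C9. The product holds a five-membered ring. As drawn, from left to right, this step is a 1,3-dipolar cycloaddition of a nitrile imine to a cyano group.

How high is the barrier to this step, and what does that number count? One saddle point stands behind every barrier below. Here the level is ωB97M-V/def2-TZVP//B3LYP-D3(BJ)/def2-SVP in the gas phase, energies are told in electronic energy and a barrier is measured from the separated molecules, save where something else is named. On that footing the calculation finds a barrier that comes to 4.1 kcal/mol above the separated molecules, in electronic energy at ωB97M-V/def2-TZVP//B3LYP-D3(BJ)/def2-SVP in the gas phase.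

What does zero-point energy do to this value? The computed step has a barrier that comes to 4.9 kcal/mol above the separated molecules, in electronic energy with zero-point energy at ωB97M-V/def2-TZVP//B3LYP-D3(BJ)/def2-SVP in the gas phase.

And the enthalpy? The enthalpy of activation is the heat that the system takes up at constant pressure on its way from the starting point to the saddle point. This step shows a barrier that comes to 4.4 kcal/mol above the separated molecules, in enthalpy at ωB97M-V/def2-TZVP//B3LYP-D3(BJ)/def2-SVP in the gas phase.

What does free energy make of the same saddle point? The calculation places a barrier that comes to 18.3 kcal/mol above the separated molecules, in free energy (harmonic, 1 atm) at ωB97M-V/def2-TZVP//B3LYP-D3(BJ)/def2-SVP in the gas phase. The treatment of the low modes comes next, and with it the step has a barrier that comes to 18.7 kcal/mol above the separated molecules, in free energy (low modes after Grimme, 1 atm) at ωB97M-V/def2-TZVP//B3LYP-D3(BJ)/def2-SVP in the gas phase.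

The standard state is the last thing to vary. With the harmonic treatment, the step shows a barrier that comes to 16.4 kcal/mol above the separated molecules, in free energy (harmonic, 1 M) at ωB97M-V/def2-TZVP//B3LYP-D3(BJ)/def2-SVP in the gas phase. Its companion for the low modes is a barrier that comes to 16.8 kcal/mol above the separated molecules, in free energy (low modes after Grimme, 1 M) at ωB97M-V/def2-TZVP//B3LYP-D3(BJ)/def2-SVP in the gas phase.

From where is the barrier counted? The two partners also form a complex at the reactant end of the path, and that minimum is a second zero. From it, the computed step has a barrier that comes to 13.8 kcal/mol above the complex of the two partners, in electronic energy at ωB97M-V/def2-TZVP//B3LYP-D3(BJ)/def2-SVP in the gas phase. The same complex serves as the zero for a barrier that comes to 16.0 kcal/mol above the complex of the two partners, in free energy (harmonic, 1 M) at ωB97M-V/def2-TZVP//B3LYP-D3(BJ)/def2-SVP in the gas phase.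

How far apart do the two zeros lie? Counted from the complex of the two partners the barrier in electronic energy at B3LYP-D3(BJ)/def2-SVP in the gas phase is 12.4 kcal/mol higher than counted from the separated molecules. One caution: in a basis of this size each partner borrows the other's basis functions once the two are close, which lowers the complex and the transition state by a few kcal/mol against the separated molecules (basis-set superposition).

Where does the step lead? The step has a -75.4 kcal/mol reaction energy between the minima at the two ends of the path, in electronic energy at B3LYP-D3(BJ)/def2-SVP in the gas phase. The step shows a -81.8 kcal/mol reaction energy between the minima at the two ends of the path, in electronic energy at ωB97M-V/def2-TZVP//B3LYP-D3(BJ)/def2-SVP in the gas phase.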